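The same two molecules feed both paths: the azide `C=CCN=[N+]=[N-]` and the alkyne `C#CCOCC`. With labels on the reacting atoms they read `C=CC[N:8]=[N+:2]=[N-:6]` and `CCOC[C:7]#[CH:5]`. In the azide, N8 carries the allyl group, N2 is the middle nitrogen of the chain of three, and N6 is the bare end. In the alkyne, C7 carries the ethoxymethyl group and C5 carries the hydrogen. Each end of the azide has to find a carbon of the alkyne, and the three nitrogens and two carbons close to a five-membered ring. There are two ways to line them up, and that is what differs between the paths.

One way is drawn as `C=CC[N:8]=[N+:2]=[N-:6].CCOC[C:7]#[CH:5]>>C=CC[n:8]1[n:2][n:6][cH:5][c:7]1COCC`. Here N8-C7 forms and N6-C5 forms, the path called substituted carbon at substituted nitrogen. In its product, `C=CCn1nncc1COCC`, the ethoxymethyl group is on the ring carbon bonded to the nitrogen that holds the allyl group. The other way is drawn as `C=CC[N:8]=[N+:2]=[N-:6].CCOC[C:7]#[CH:5]>>C=CC[n:8]1[n:2][n:6][c:7](COCC)[cH:5]1`. Here N8-C5 forms and N6-C7 forms, the path called substituted carbon at terminal nitrogen. In its product, `C=CC[n:8]1[cH:5][c:7](COCC)[n:6][n:2]1`, the ring carbon bonded to the allyl-bearing nitrogen carries the hydrogen, and the ethoxymethyl group is on the ring carbon bonded to N6.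

Same atoms, same ring size, two different products. A chemist who wants one of these two isomers has a few plain questions. How high is the barrier on each path? Does either new bond run ahead of its partner at the transition state? And how do the two products compare in energy?

Start with what the bonds do. The bond orders are of Wiberg's kind, in the IAO basis, at B3LYP-D3(BJ)/def2-SVP. On both paths the computed order goes down for N8-N2, for N2-N6 and for the bond between C5 and C7. At the transition state of either path the reacting atoms form a ring of five atoms.

Begin with the pairing of N8 to C7. The optimised structure has N8-C7 at 2.18 Å and N6-C5 at 2.19 Å at the transition state of the substituted carbon at substituted nitrogen path. How far has each new bond come at that point? N8-C7 has made 21% of its change in bond order, and N6-C5 has made 22% of its change in bond order.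

Now the other pairing, N8 to C5. The saddle point here shows N8-C5 at 2.17 Å and N6-C7 at 2.20 Å at the transition state of the substituted carbon at terminal nitrogen path. Again, how far has each new bond come? N8-C5 has made 22% of its change in bond order, and N6-C7 has made 21% of its change in bond order.

That covers the geometry. For the energies, unless something else is named, barriers are counted from the separated molecules and given in electronic energy, in the gas phase, at ωB97M-V/def2-TZVP//B3LYP-D3(BJ)/def2-SVP. Which barrier goes with which pairing? From the substituted carbon at terminal nitrogen path to the substituted carbon at substituted nitrogen path the barrier in electronic energy above the separated molecules at ωB97M-V/def2-TZVP//B3LYP-D3(BJ)/def2-SVP in the gas phase goes down by 1.9 kcal/mol, from 19.2 kcal/mol to 17.3 kcal/mol. The substituted carbon at substituted nitrogen path is favoured over the substituted carbon at terminal nitrogen path, of the paths computed.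

How do the two transition states look side by side? Is either new bond running ahead within its own path? At the transition state of the substituted carbon at substituted nitrogen path, N6-C5 and N8-C7 are about equally far along. At the transition state of the substituted carbon at terminal nitrogen path, N8-C5 and N6-C7 are about equally far along. Does either structure stand close to the starting molecules? The transition state is early in both paths.

The two products come next, the ring with the ethoxymethyl group beside the allyl-bearing nitrogen and the ring with that group beside N6. The reaction energy in electronic energy between the separate, relaxed molecules of the two sides at ωB97M-V/def2-TZVP//B3LYP-D3(BJ)/def2-SVP in the gas phase on the substituted carbon at terminal nitrogen path, -75.6 kcal/mol, is higher than that on the substituted carbon at substituted nitrogen path, -77.9 kcal/mol.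

There is a second pair of barriers to set beside the first. The barrier in electronic energy above the separated molecules at B3LYP-D3(BJ)/def2-SVP in the gas phase on the substituted carbon at terminal nitrogen path, 13.0 kcal/mol, is higher than that on the substituted carbon at substituted nitrogen path, 10.1 kcal/mol.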